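The ring in which the bonds change has five atoms at the saddle point of `C[N:8]=[N+:3]=[N-:5].C[C:2](C=O)=[CH2:6]>>C[N:8]1[N:3]=[N:5][CH2:6][C@:2]1(C)C=O`: N8, N3, N5, C6 and C2. As drawn, from left to right, this step is a 1,3-dipolar cycloaddition of an azide to an alkene.

The drawn structures show what has to happen. N8 carries a methyl group and stands at one end of the chain N8, N3, N5. C2 carries a methyl group and the carbonyl group, and its double bond runs to the methylene end C6. Two bonds form, N8-C2 and N5-C6. C2-C6 drops to a single bond. N8-N3 drops to a single bond as well.

The saddle point of this change and the minima on both sides were optimised at B3LYP-D3(BJ)/def2-SVP in the gas phase, and at the saddle point the carbonyl group is s-trans to the reacting C2-C6 double bond. Every other level discussed here is a single point on those structures. Two questions are open. How far does each of those levels stand from the geometry's own level? And how high is the barrier at each of them? What follows is electronic energy at B3LYP-D3(BJ)/def2-SVP in the gas phase, with each barrier counted from the separated molecules, wherever nothing else is named.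

The first level stays within the family of the geometry's own functional, on the same basis set. With B3LYP-D3(BJ)/def2-SVP as the reference, B3LYP/def2-SVP//B3LYP-D3(BJ)/def2-SVP gives a barrier, counted from the separated molecules, that is 7.3 kcal/mol higher, in electronic energy in the gas phase. A second family of functional comes next, on that basis set again. With B3LYP-D3(BJ)/def2-SVP as the reference, PBE0-D3(BJ)/def2-SVP//B3LYP-D3(BJ)/def2-SVP moves the barrier, counted from the separated molecules, by no more than 0.7 kcal/mol, in electronic energy in the gas phase: the two values count as about the same. This family then takes the other basis set. With B3LYP-D3(BJ)/def2-SVP as the reference, PBE0-D3(BJ)/def2-TZVP//B3LYP-D3(BJ)/def2-SVP gives a barrier, counted from the separated molecules, that is 3.0 kcal/mol higher, in electronic energy in the gas phase. A third family stands on the first basis set. With B3LYP-D3(BJ)/def2-SVP as the reference, ωB97X-D/def2-SVP//B3LYP-D3(BJ)/def2-SVP gives a barrier, counted from the separated molecules, that is 3.7 kcal/mol higher, in electronic energy in the gas phase. The last level pairs a fourth family with the other basis set. With B3LYP-D3(BJ)/def2-SVP as the reference, M06-2X/def2-TZVP//B3LYP-D3(BJ)/def2-SVP gives a barrier, counted from the separated molecules, that is 8.3 kcal/mol higher, in electronic energy in the gas phase.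

Now the barriers themselves, in the same order. The reference entry is an 11.7 kcal/mol barrier at B3LYP-D3(BJ)/def2-SVP in the gas phase, in electronic energy, above the separated molecules. Its own family, in the next entry, stands at a 19.0 kcal/mol barrier at B3LYP/def2-SVP//B3LYP-D3(BJ)/def2-SVP in the gas phase, in electronic energy, above the separated molecules. The second family on the first basis set gives an 11.0 kcal/mol barrier at PBE0-D3(BJ)/def2-SVP//B3LYP-D3(BJ)/def2-SVP in the gas phase, in electronic energy, above the separated molecules. On the other basis set, the same family gives a 14.7 kcal/mol barrier at PBE0-D3(BJ)/def2-TZVP//B3LYP-D3(BJ)/def2-SVP in the gas phase, in electronic energy, above the separated molecules. For the third family the calculation has a 15.4 kcal/mol barrier at ωB97X-D/def2-SVP//B3LYP-D3(BJ)/def2-SVP in the gas phase, in electronic energy, above the separated molecules. The fourth family closes the series with a 20.0 kcal/mol barrier at M06-2X/def2-TZVP//B3LYP-D3(BJ)/def2-SVP in the gas phase, in electronic energy, above the separated molecules.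

What remains is the energy of the whole step, from the two starting molecules to the ring of the product, taken in the same order. The reference entry here is a -24.3 kcal/mol reaction energy at B3LYP-D3(BJ)/def2-SVP in the gas phase, in electronic energy, between the separate, relaxed molecules of the two sides. Next stands a -17.4 kcal/mol reaction energy at B3LYP/def2-SVP//B3LYP-D3(BJ)/def2-SVP in the gas phase, in electronic energy, between the separate, relaxed molecules of the two sides. The second family contributes a -32.2 kcal/mol reaction energy at PBE0-D3(BJ)/def2-SVP//B3LYP-D3(BJ)/def2-SVP in the gas phase, in electronic energy, between the separate, relaxed molecules of the two sides. With the other basis set, this family gives a -27.1 kcal/mol reaction energy at PBE0-D3(BJ)/def2-TZVP//B3LYP-D3(BJ)/def2-SVP in the gas phase, in electronic energy, between the separate, relaxed molecules of the two sides. The third family gives a -31.5 kcal/mol reaction energy at ωB97X-D/def2-SVP//B3LYP-D3(BJ)/def2-SVP in the gas phase, in electronic energy, between the separate, relaxed molecules of the two sides. The series ends with a -25.0 kcal/mol reaction energy at M06-2X/def2-TZVP//B3LYP-D3(BJ)/def2-SVP in the gas phase, in electronic energy, between the separate, relaxed molecules of the two sides.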